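The forecaster thought of a ring closure on seeing the two structures: the carbon-oxygen double bond of the aldehyde should add across the carbon-carbon double bond of the ketene and give a four-membered lactone. To fix the labels, partner A is `O=[C:2]=[CH:1]Cl`, which bears C1 and C2, and partner B is `COC(C[CH:7]=[O:8])OC`, which bears C7 and O8. C1 carries the chlorine and is joined by a double bond to C2, and C2 carries the ketene oxygen by a second double bond. C7 is the aldehyde carbon, O8 is its oxygen, and a short chain ending in two methoxy groups hangs on C7. Two bonds form, C1-C7 and C2-O8, while C1-C2 and C7-O8 each drop to a single bond. The product ring holds C1, C2, O8 and C7, with the chlorine still on C1 and with C2 now the lactone carbonyl carbon.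

The forecaster reasoned that C2 would be highly electrophilic between its two cumulated double bonds. It expected the lone pair on O8 to reach for C2, and it expected the chlorine on C1 to make the ketene still more electrophilic. The forecaster pictured C1 swinging round to the electrophilic carbon C7 with a partial negative charge on it. It expected C2-O8 to be fairly short at the transition state and C1-C7 to stay long. The forecaster weighed both bonds at once and concluded that the transition state would be central overall. It guessed a figure for the barrier above the complex from two points: the aldehyde would have no catalyst to activate it, and a four-membered ring would have to close.

Take the carbon-carbon contact in the optimised saddle point, where the calculation has C1-C7 at 2.41 Å at the transition state; the forecast of 2.35 Å for C1-C7 came out 0.06 Å too short, which counts as a hit. The carbon-oxygen contact comes with C2-O8 at 1.70 Å, and the forecast of 1.80 Å for C2-O8 came out 0.10 Å too long, which counts as a hit. Two more lengths give the scale: C1-C7 at 1.54 Å at the product end of the path and C2-O8 at 1.37 Å.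

How far has the step come at the saddle point? For bond orders, the charges are IAO charges and the bond orders are of Wiberg's kind, in the IAO basis, at B3LYP-D3(BJ)/def2-SVP. The forming pair appears as C1-C7 with a bond order of 0.27 at the transition state and C2-O8 with a bond order of 0.51. The two bonds drawn double in the partners appear as C1-C2 with a bond order of 1.36 and C7-O8 with a bond order of 1.44. C1-C7 has made 27% of its change in bond order, and C2-O8 has made 49% of its change in bond order. The two forming bonds have made 38% of their change in bond order on average. The blind forecast that the transition state would be central does not hold: the saddle point is early. Along the path the bonds change in one stage.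

Now for the energies: unless something else is named, an energy here is a free energy (harmonic, 1 atm) at ωB97M-V/def2-TZVP on geometries from B3LYP-D3(BJ)/def2-SVP in the gas phase, and a barrier is counted from the complex of the two partners. Bending the ketene into its saddle-point shape comes at an electronic distortion energy of partner A of 20.0 kcal/mol at B3LYP-D3(BJ)/def2-SVP in the gas phase. The aldehyde's share of the bending appears as an electronic distortion energy of partner B of 6.9 kcal/mol at B3LYP-D3(BJ)/def2-SVP in the gas phase. Contact between the bent molecules brings an electronic interaction energy of -16.9 kcal/mol between the two distorted partners at the transition state at B3LYP-D3(BJ)/def2-SVP in the gas phase. The ring closure as a whole comes out at a reaction energy of -26.0 kcal/mol in free energy (harmonic, 1 atm) between the minima at the two ends of the path at ωB97M-V/def2-TZVP//B3LYP-D3(BJ)/def2-SVP in the gas phase. That leaves the climb itself. With the saddle point and the minima on both sides kept as optimised at B3LYP-D3(BJ)/def2-SVP, the barrier in free energy (harmonic, 1 atm) above the complex of the two partners in the gas phase comes to 23.6 kcal/mol at B3LYP-D3(BJ)/def2-SVP, 24.5 kcal/mol at B3LYP-D3(BJ)/def2-TZVP, 27.6 kcal/mol at M06-2X/6-311+G(d,p), 21.1 kcal/mol at PBE0-D3(BJ)/def2-SVP and 26.5 kcal/mol at ωB97M-V/def2-TZVP. The blind forecast of 31.0 kcal/mol for the barrier in free energy (harmonic, 1 atm) above the complex of the two partners at ωB97M-V/def2-TZVP//B3LYP-D3(BJ)/def2-SVP in the gas phase came out 4.5 kcal/mol too high.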